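On the board we have `FC(F)(F)[C:4]#[C:7][CH2:9][B:1]1OCCO1.[CH2:6]=[O:2]>>FC(F)(F)[C:4](=[C:7]=[CH2:9])[CH2:6][O:2][B:1]1OCCO1`, and the bonds to make are C4-C6 and B1-O2, while C9-B1 breaks. Along the chain, C7-C9 rises to a double bond, O2-C6 drops to a single bond, and the triple bond C4-C7 ends up as a double bond. Reading round from boron, we pass O2, C6, C4, C7 and C9 and come back to B1. The trifluoromethyl group stays on C4, and the boron keeps its five-membered ring with two oxygens, as drawn. The step drawn here, read from left to right, is a propargylboration of an aldehyde, in which the far end of the triple bond takes the carbonyl carbon over a ring of six.

Now let us ask what the saddle point of this reorganisation costs. How high is it? Is that height one number, or does it move when we recompute the same structures with other methods? And what does a continuum around the molecules do to it?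

Before we quote anything, we fix our terms: energies are given in electronic energy at ωB97M-V/def2-TZVP//B3LYP-D3(BJ)/def2-SVP in the gas phase and a barrier is counted from the complex of the two partners, unless something else is named. On those terms, the calculation gives the step a barrier of 11.3 kcal/mol at ωB97M-V/def2-TZVP//B3LYP-D3(BJ)/def2-SVP in the gas phase, in electronic energy, above the complex of the two partners.

Now we keep the structures and vary the method. One set of structures, the saddle point and the minima on both sides as optimised at B3LYP-D3(BJ)/def2-SVP, gives a barrier in electronic energy above the complex of the two partners in the gas phase of 9.5 kcal/mol at B3LYP-D3(BJ)/def2-SVP, 10.7 kcal/mol at B3LYP/6-31G(d), 13.9 kcal/mol at ωB97X-D/6-311+G(d,p), 13.1 kcal/mol at ωB97X-D/def2-TZVP and 11.3 kcal/mol at ωB97M-V/def2-TZVP. Each of those values can be read against the value at the level that produced the geometry, so we draw one arrow per method. Our first arrow says that from B3LYP-D3(BJ)/def2-SVP to B3LYP/6-31G(d)//B3LYP-D3(BJ)/def2-SVP the barrier, counted from the complex of the two partners, rises by 1.2 kcal/mol; both barriers are in electronic energy in the gas phase. Our second arrow says that from B3LYP-D3(BJ)/def2-SVP to ωB97X-D/6-311+G(d,p)//B3LYP-D3(BJ)/def2-SVP the barrier, counted from the complex of the two partners, rises by 4.4 kcal/mol; both barriers are in electronic energy in the gas phase. Our third arrow says that from B3LYP-D3(BJ)/def2-SVP to ωB97X-D/def2-TZVP//B3LYP-D3(BJ)/def2-SVP the barrier, counted from the complex of the two partners, rises by 3.6 kcal/mol; both barriers are in electronic energy in the gas phase.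

Last come the continuum media, taken one at a time on the geometry's own level. For the first solvent, going from the gas phase to a conductor-like polarizable continuum model of acetonitrile at B3LYP-D3(BJ)/def2-SVP, in electronic energy, moves the barrier, counted from the complex of the two partners, by 0.1 kcal/mol: the two values count as about the same. With its second model, going from the gas phase to the SMD (solvation model based on density) continuum model of acetonitrile at B3LYP-D3(BJ)/def2-SVP, in electronic energy, moves the barrier, counted from the complex of the two partners, by 0.1 kcal/mol: the two values count as about the same. For the second solvent, going from the gas phase to a conductor-like polarizable continuum model of toluene at B3LYP-D3(BJ)/def2-SVP, in electronic energy, moves the barrier, counted from the complex of the two partners, by 0.0 kcal/mol: the two values count as about the same. With its second model, going from the gas phase to the SMD (solvation model based on density) continuum model of toluene at B3LYP-D3(BJ)/def2-SVP, in electronic energy, moves the barrier, counted from the complex of the two partners, by 0.1 kcal/mol: the two values count as about the same.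

Where does the step end? The path has a reaction energy of -42.7 kcal/mol at B3LYP-D3(BJ)/def2-SVP in the gas phase, in electronic energy, between the minima at the two ends of the path. The step has a reaction energy of -42.3 kcal/mol at ωB97M-V/def2-TZVP//B3LYP-D3(BJ)/def2-SVP in the gas phase, in electronic energy, between the minima at the two ends of the path.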